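A: The forecaster had the structures in front of it, along with the bonds that change, the level and the medium, and it had no number from the calculation. The step as drawn is `C[C:5]([O:4][C@@H:6](c1ccco1)[CH:3]=[CH2:7])=[NH:8]>>C[C:5](=[O:4])[NH:8][CH2:7]/[CH:3]=[CH:6]\c1ccco1`.

B: What can be read off that drawing alone?

A: On the left, O4 links C5 and C6. C5 carries a methyl group and a double bond to N8. C6 carries a furan ring and C3, and C3 is double-bonded to the end carbon C7. N8, C5, O4, C6, C3 and C7 run as a chain of six atoms in the reactant, and the two ends of that chain are the atoms that bond. N8-C7 forms and O4-C6 breaks. C5-O4 rises to a double bond and N8-C5 drops to a single bond. On the carbon side, C6-C3 rises to a double bond and C3-C7 drops to a single bond. The furan ring stays on C6 and the methyl group stays on C5, and the new double bond is drawn cis.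

B: What class of step is that?

A: The step drawn here, read from left to right, is a [3,3]-sigmatropic rearrangement of an allylic imidate to an amide (the Overman type).

B: What did the forecaster make of the bonds that are traded?

A: The forecaster reasoned that gaining a carbon-oxygen double bond for a carbon-nitrogen double bond should make the step strongly exergonic. It concluded that the transition state would sit near the middle of the path.

B: And the furan ring on C6?

A: The forecaster thought that an electron-rich ring would stabilise positive charge building at C6 as the carbon-oxygen bond lengthens. It expected that help to lower the barrier, and to leave the breaking bond stretched and the forming bond still long. It judged that the cis alkene should cost something and take back part of that help.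

B: What did it commit to, in the end?

A: The forecaster concluded that the transition state would be central and that N8-C7 would stand longer than O4-C6. It guessed a figure for the barrier and a length for each of the two bonds.

B: Then the energies. On what footing do they stand?

A: Unless the sentence names something else, read every energy as free energy (harmonic, 1 atm) at ωB97M-V/def2-TZVP on geometries from B3LYP-D3(BJ)/def2-SVP in the gas phase and every barrier as measured from the reactant at its lowest located minimum. The transition state computed for this step is a chair. For the step as a whole, the two ends of the path are separated by a -20.1 kcal/mol reaction energy between the reactant and the product, each at its lowest located minimum, in free energy (harmonic, 1 atm) at ωB97M-V/def2-TZVP//B3LYP-D3(BJ)/def2-SVP in the gas phase.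

B: And how high is the climb?

A: The calculation gives a barrier of 39.0 kcal/mol above the reactant at its lowest located minimum, in free energy (harmonic, 1 atm) at ωB97M-V/def2-TZVP//B3LYP-D3(BJ)/def2-SVP in the gas phase. The blind forecast of 27.0 kcal/mol for the barrier in free energy (harmonic, 1 atm) above the reactant at its lowest located minimum at ωB97M-V/def2-TZVP//B3LYP-D3(BJ)/def2-SVP in the gas phase turned out 12.0 kcal/mol too low.

B: Now the geometry, with the breaking bond to start.

A: Starting from O4-C6 measuring 1.45 Å at the reactant end of the path, the optimised structure reaches O4-C6 measuring 1.98 Å at the transition state. The forecast of 2.05 Å for O4-C6 turned out 0.07 Å too long, which counts as a hit.

B: And the forming bond?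

A: The saddle point has N8-C7 measuring 2.30 Å, on the way to N8-C7 measuring 1.45 Å at the product end of the path. The blind forecast of 2.15 Å for N8-C7 at the transition state turned out 0.15 Å too short, which counts as a hit.

B: Now the look of the transition state. What do the bonds themselves show?

A: For that question, by bond order is meant the Wiberg bond order in the IAO basis, by charge the IAO charge, at B3LYP-D3(BJ)/def2-SVP. The saddle point carries a bond order of 0.37 for O4-C6 at the transition state and a bond order of 0.25 for N8-C7. On the carbon side of the chain stand a bond order of 1.29 for C6-C3 and a bond order of 1.60 for C3-C7. Around the central carbon of the imidate stand a bond order of 1.32 for C5-O4 and a bond order of 1.58 for N8-C5.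

B: How far has each of the two main bonds come?

A: O4-C6 has covered 59% of the way to its product bond order. N8-C7 has covered 24% of the way to its product bond order. On average the two forming and breaking bonds stand at 42% of their change in bond order.

B: Does one of them run ahead?

A: O4-C6 is further along than N8-C7 at the transition state, with a synchronicity of 0.59 at the transition state.

B: And the position of the transition state on the path?

A: The blind forecast that the transition state would be central holds: the transition state is central.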